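Take the labelled atoms of `C[N-:9][N+:5]#[C:4]C(F)(F)F.OC[C:3]#[CH:7]>>C[n:9]1[n:5][c:4](C(F)(F)F)[cH:7][c:3]1CO`: C4-C7 and N9-C3 are the bonds to be made, and no bond has to be broken outright. The step drawn here, read from left to right, is a 1,3-dipolar cycloaddition of a nitrile imine to an alkyne.

The left side holds two molecules. The nitrile imine `C[N-:9][N+:5]#[C:4]C(F)(F)F` has its reacting atoms in the chain N9, N5, C4: N9 carries a methyl group and the formal negative charge, N5 carries the formal positive charge, and C4 is joined to N5 by a triple bond and bears a trifluoromethyl group. Its partner `[CH:7]#[C:3]CO` is propargyl alcohol, with a triple bond between C3 and C7: C7 is the end carbon and carries one hydrogen, and C3 carries a hydroxymethyl group. The right side holds one uncharged molecule, the pyrazole `C[n:9]1[n:5][c:4](C(F)(F)F)[cH:7][c:3]1CO`, with a five-membered ring of N9, N5, C4, C7 and C3. C4-C7 forms between the carbon bearing the trifluoromethyl group and the end carbon of the alkyne. N9-C3 forms between the methylated nitrogen and the alkyne carbon bearing the hydroxymethyl group. C4-N5 and C7-C3, both drawn triple on the left, are ring bonds on the right.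

Reaction energies are differences between the separate, relaxed molecules of the two sides; the geometries come from B3LYP-D3(BJ)/def2-SVP and stay the same at both levels; electronic energies in the gas phase are used throughout. This step's reaction energy is -113.9 kcal/mol at B3LYP/def2-SVP and -120.5 kcal/mol at B3LYP-D3(BJ)/def2-SVP; the shift is -6.6 kcal/mol. In this class, with 384 steps counted, the median shift is -7.7 kcal/mol and eight of ten fall between -9.7 kcal/mol and -5.3 kcal/mol; among those counted, this step lies inside that span. For a further step of this class, the reaction energy at B3LYP-D3(BJ)/def2-SVP is estimated as the one at B3LYP/def2-SVP less 7.7 kcal/mol, with a margin of 2.4 kcal/mol, that span's farthest reach from its median; it is the shift's spread that the margin measures: how near either level comes to the true value is another matter. Applied to this step, the rule turns -113.9 kcal/mol into -121.6 kcal/mol (less 7.7 kcal/mol); the value computed at B3LYP-D3(BJ)/def2-SVP is -120.5 kcal/mol, a gap of 1.1 kcal/mol, inside the margin.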